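We begin with the ring of six reacting atoms at the saddle point, and we put the step on the board as drawn: `Br[c:9]1o[cH:2][cH:1][cH:4]1.COC(OC)[CH:6]=[O:5]>>COC(OC)[C@@H:6]1[C@@:9]2(Br)O[C@H:2]([CH:1]=[CH:4]2)[O:5]1`.

As drawn, from left to right, this step is a hetero-Diels-Alder reaction of a diene with a heterodienophile.

Let us walk round that ring from C9 through C4, C1 and C2 to O5 and C6, and back to C9. C9 is the carbon of the diene `Br[c:9]1[cH:4][cH:1][cH:2]o1` that carries the bromine, and C2 is the carbon on the other side of its ring oxygen. C6 is the carbonyl carbon of the heterodienophile `COC([CH:6]=[O:5])OC`, with the dimethoxymethyl group on it, and O5 is its oxygen. Two bonds form, C9-C6 and C2-O5. C6-O5 drops to a single bond. C4-C1 rises to a double bond, while C9-C4 and C1-C2 each drop to a single bond. The product is `COC(OC)[C@H:6]1[O:5][C@H:2]2[CH:1]=[CH:4][C@:9]1(Br)O2`, where the bromine stays on C9 and the ring oxygen of the diene still joins C9 to C2. The saddle point between these two sides has the endo shape.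

We find that saddle point and the minima on both sides by optimisation at B3LYP-D3(BJ)/def2-SVP, and every other level on our list is a single point on those same structures. Three questions stand on the board. How far does the barrier differ from one level to the next? How high is it at each level? And where do the two sides of the equation lie against each other at each level?

Energies are given in electronic energy at B3LYP-D3(BJ)/def2-SVP in the gas phase and a barrier is counted from the separated molecules, unless something else is named. We take the three other levels one functional after another, and we write the shifts down ahead of the barriers. Going from B3LYP-D3(BJ)/def2-SVP to B3LYP/def2-SVP//B3LYP-D3(BJ)/def2-SVP, in electronic energy in the gas phase, raises the barrier, counted from the separated molecules, by 8.5 kcal/mol. The next level on the list brings another functional. Going from B3LYP-D3(BJ)/def2-SVP to PBE0-D3(BJ)/def2-SVP//B3LYP-D3(BJ)/def2-SVP, in electronic energy in the gas phase, lowers the barrier, counted from the separated molecules, by 3.3 kcal/mol. One level remains. Going from B3LYP-D3(BJ)/def2-SVP to ωB97X-D/def2-SVP//B3LYP-D3(BJ)/def2-SVP, in electronic energy in the gas phase, raises the barrier, counted from the separated molecules, by 2.0 kcal/mol.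

Now the barriers themselves, in that same order, with the geometry's own level at the head of the column. The head of the column carries a 19.9 kcal/mol barrier at B3LYP-D3(BJ)/def2-SVP in the gas phase, in electronic energy, above the separated molecules. Under it we write a 28.4 kcal/mol barrier at B3LYP/def2-SVP//B3LYP-D3(BJ)/def2-SVP in the gas phase, in electronic energy, above the separated molecules. The next line holds a 16.6 kcal/mol barrier at PBE0-D3(BJ)/def2-SVP//B3LYP-D3(BJ)/def2-SVP in the gas phase, in electronic energy, above the separated molecules. The column closes with a 21.9 kcal/mol barrier at ωB97X-D/def2-SVP//B3LYP-D3(BJ)/def2-SVP in the gas phase, in electronic energy, above the separated molecules.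

That leaves the two ends of the path, and we set them out in a column of their own, in the same order of levels. Heading it is a reaction energy of 1.2 kcal/mol at B3LYP-D3(BJ)/def2-SVP in the gas phase, in electronic energy, between the separate, relaxed molecules of the two sides. Then comes a reaction energy of 10.2 kcal/mol at B3LYP/def2-SVP//B3LYP-D3(BJ)/def2-SVP in the gas phase, in electronic energy, between the separate, relaxed molecules of the two sides. Next stands a reaction energy of -6.0 kcal/mol at PBE0-D3(BJ)/def2-SVP//B3LYP-D3(BJ)/def2-SVP in the gas phase, in electronic energy, between the separate, relaxed molecules of the two sides. The column ends with a reaction energy of -2.0 kcal/mol at ωB97X-D/def2-SVP//B3LYP-D3(BJ)/def2-SVP in the gas phase, in electronic energy, between the separate, relaxed molecules of the two sides.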